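`CC(=O)C[CH2:5][c:4]1[n:6][o:2][c:1](=O)[o:8]1>>CC(=O)C[CH2:5][N:6]=[C:4]=[O:8].O=[C:1]=[O:2]` and `O=[c:1]1[o:2][n:6][c:4]([CH2:5]CC2CCC2)[o:8]1>>O=[C:1]=[O:2].C1CC(C[CH2:5][N:6]=[C:4]=[O:8])C1`. The pair shown is made of two reactions of a single class: from left to right as drawn, a loss of carbon dioxide from a dioxazolone to an isocyanate (the Lossen type) each time.

The single change between the two structures is the group at the end of the side chain: the acetyl member carries an acetyl group there, the cyclobutyl member a cyclobutyl group. The left-hand side of each reaction is one molecule, a five-membered dioxazolone ring bearing a two-carbon chain. The ring atoms are C4, N6, O2, C1 and O8, in that order around the ring; C1 carries the carbonyl oxygen, and the chain is attached to C4 through its methylene carbon C5. The right-hand side holds two molecules: an isocyanate, with the chain on N6, and carbon dioxide, built from C1, O2 and the carbonyl oxygen. Both members change the same bonds. C5-N6 forms. C5-C4, N6-O2 and C1-O8 break. C4-O8 rises to a double bond, and O2-C1 rises to a double bond. On the left-hand side the changed group is bonded to the unlabelled methylene carbon of the chain, and that carbon to C5, which is bonded to C4. On the right-hand side the group has the same place, with C5 bonded to N6. On both sides it thus stands further off from the atoms whose bonds change: one methylene carbon lies between it and C5.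

In the solvent model no structure is relaxed again: reactants and products stand as optimised in the gas phase; only the medium changes; the reaction energies stay electronic and at B3LYP-D3(BJ)/def2-SVP; either member's reaction energy is a difference between the separate, relaxed molecules of the two sides: right-hand side less left-hand side; a difference of 1.0 kcal/mol or less is too close to call; above that, the lower reaction energy is the more negative or less positive one. For the reaction energy in the gas phase the calculation returns -38.7 kcal/mol for the acetyl member and -38.1 kcal/mol for the cyclobutyl member; neither is named as the lower, since 0.6 kcal/mol is too close to call. In a conductor-like polarizable continuum model of acetonitrile the reaction energy of the acetyl member is -38.1 kcal/mol and that of the cyclobutyl member -36.9 kcal/mol: a difference of 1.2 kcal/mol, and the acetyl member lies lower. Run the cyclobutyl member's reaction forwards and the acetyl member's backwards, on paper: the energy of that exchange is the cyclobutyl member's reaction energy less the acetyl member's. On going from the gas phase to the conductor-like model of acetonitrile the reaction energy of the acetyl member shifts by +0.6 kcal/mol, the one of the cyclobutyl member by +1.2 kcal/mol; with its sign, the difference is +0.6 kcal/mol before and +1.2 kcal/mol after the change, 0.6 kcal/mol apart. From 190 reactions of this class 269 pairs were formed and counted: a pair's difference changes by a median of 0.2 kcal/mol, against 1.1 kcal/mol for a reaction energy alone, both as sizes; in eight pairs out of ten the change is 0.5 kcal/mol or less; for the 104 pairs that can be ranked in the gas phase, the ranking in the conductor-like model of acetonitrile is the same in 96, reversed in none and too close to call in 8; this pair was itself counted. For one more pair from the class, the difference in the conductor-like model of acetonitrile can be put equal to the one in the gas phase, a rule that is off by 0.5 kcal/mol or less eight times out of ten; in 96 of the 104 ranked pairs the lower member stays the same; single reaction energies are shifted at least twice as much, 1.1 kcal/mol against 0.2 kcal/mol in the median; the accuracy of the continuum model is not what these counts test. Held against that rule, this pair's difference changes by 0.6 kcal/mol, outside the rule's 0.5 kcal/mol; no ranking can be given in the gas phase; in the conductor-like model of acetonitrile the acetyl member is the lower.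

How often such an estimate holds was counted on some computed cases of the class; for further cases it may hold less often.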